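Let us put the step on the board: `[H]/N=[C:4](/[C:1](=C)O)[NH:5]C=O>>C=[CH:1]O.N=[C:4]=[N:5]C=O`. Two bonds have to break, N5-H5 and C4-C1, and one has to form, C1-H5. N5-C4 rises to a double bond. Reading the left side, C4 carries the imine nitrogen, N5 and C1; N5 carries H5 and the formyl group; C1 carries a hydroxyl group and a methylene end. On the right, the former H5 is bonded to C1, and C4 stands between two nitrogens, with a double bond to each. So one molecule becomes two. At the saddle point the reacting atoms C1, H5, N5 and C4 form a ring of four atoms.

We work with one set of structures: the saddle point and the minima on both sides were optimised at B3LYP-D3(BJ)/def2-SVP, and every other level is a single point on those geometries. How high is this saddle point at the geometry's own level? What do the other levels give on the same structures, and how far does each one stand from the geometry's own level?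

What follows is electronic energy at B3LYP-D3(BJ)/def2-SVP in the gas phase wherever nothing else is named, with each barrier counted from the minimum at the reactant end of the path. We begin with an 85.5 kcal/mol barrier in electronic energy above the minimum at the reactant end of the path at B3LYP-D3(BJ)/def2-SVP in the gas phase. The first single point brings an 85.3 kcal/mol barrier in electronic energy above the minimum at the reactant end of the path at B3LYP/def2-SVP//B3LYP-D3(BJ)/def2-SVP in the gas phase. The next one brings an 89.5 kcal/mol barrier in electronic energy above the minimum at the reactant end of the path at M06-2X/def2-TZVP//B3LYP-D3(BJ)/def2-SVP in the gas phase. The remaining one brings an 88.5 kcal/mol barrier in electronic energy above the minimum at the reactant end of the path at ωB97M-V/def2-TZVP//B3LYP-D3(BJ)/def2-SVP in the gas phase.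

Now the other end of the path, with the levels in the same order. The geometry's own level has a reaction energy of 21.8 kcal/mol in electronic energy between the minima at the two ends of the path at B3LYP-D3(BJ)/def2-SVP in the gas phase. The first single point has a reaction energy of 18.1 kcal/mol in electronic energy between the minima at the two ends of the path at B3LYP/def2-SVP//B3LYP-D3(BJ)/def2-SVP in the gas phase. The next one has a reaction energy of 21.8 kcal/mol in electronic energy between the minima at the two ends of the path at M06-2X/def2-TZVP//B3LYP-D3(BJ)/def2-SVP in the gas phase. The remaining one has a reaction energy of 22.4 kcal/mol in electronic energy between the minima at the two ends of the path at ωB97M-V/def2-TZVP//B3LYP-D3(BJ)/def2-SVP in the gas phase.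

Back to the saddle point, and we set each single point against the level of the geometry. Going from B3LYP-D3(BJ)/def2-SVP to B3LYP/def2-SVP//B3LYP-D3(BJ)/def2-SVP, in electronic energy in the gas phase, moves the barrier, counted from the minimum at the reactant end of the path, by 0.1 kcal/mol, which counts as about the same. Turning to the next one on the board, going from B3LYP-D3(BJ)/def2-SVP to M06-2X/def2-TZVP//B3LYP-D3(BJ)/def2-SVP, in electronic energy in the gas phase, raises the barrier, counted from the minimum at the reactant end of the path, by 4.0 kcal/mol. And for the remaining one, going from B3LYP-D3(BJ)/def2-SVP to ωB97M-V/def2-TZVP//B3LYP-D3(BJ)/def2-SVP, in electronic energy in the gas phase, raises the barrier, counted from the minimum at the reactant end of the path, by 3.0 kcal/mol.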